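B: At the transition state of this step, which of the two new carbon-carbon bonds is the shorter?

A: Take the drawing: `c1c([C@@H](NC(=O)/[CH:8]=[CH:3]/c2ccccc2)C)cccc1N1C[C@H]2C[C@@H]1CO2.[CH:5]1[CH:7]=[CH:9]C[CH:1]=1>>c1cc(cc(c1)N1[C@H]2CO[C@@H](C1)C2)[C@H](C)NC([C@H:8]1[C@@H:3]([C@@H:9]2C[C@H:1]1[CH:5]=[CH:7]2)c1ccccc1)=O`.

A: Read left to right, the step is a Diels-Alder reaction.

B: Which bonds have to change?

A: C3-C9 forms and C8-C1 forms. C8-C3 falls to a single bond, as do C9-C7 and C5-C1, and C7-C5 rises to a double bond. The product holds a new six-membered ring, bridged by the methylene group of the cyclopentadiene.

B: What sits on the reacting atoms?

A: C3 bears the phenyl ring and C8 bears the amide carbonyl. The amide nitrogen carries a chiral carbon with a methyl group and a benzene ring, and that ring bears a bridged bicyclic amine. C9 and C1 are ring carbons of the cyclopentadiene, each joined to its methylene group.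

B: The two alkene carbons carry different groups. Do the two new bonds differ at the saddle point?

A: They do: C8-C1 at the saddle, 2.25 Å, is longer than C3-C9, 2.15 Å. The optimised product has C3-C9 of length 1.57 Å at the path's product end and C8-C1 at 1.57 Å at the end of the path.

B: Now the electrons at the transition state. A word on terms: the charges and the Wiberg bond orders stem from GFN2-xTB. What do the new bonds show?

A: The saddle point has C3-C9 with a bond order of 0.34 at the saddle and C8-C1 with a bond order of 0.30.

B: And the bonds of the two partners?

A: The alkene of the substrate shows C8-C3 with a bond order of 1.44. The cyclopentadiene ring shows C9-C7 with a bond order of 1.46, C7-C5 with a bond order of 1.40 and C5-C1 with a bond order of 1.47.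

B: Which partner gives electrons?

A: In the calculation, the cyclopentadiene has given up electron density at the transition state. On the other side, the substrate has taken up electron density at the saddle point.

B: How large is the barrier?

A: One convention: gas-phase electronic energy is meant, measured from the partners' complex. OrbMol v2 (a neural network potential) produced both energies and geometries. The potential mimics ωB97M-V/def2-TZVPD. Energies and geometries both carry a correction from a small network taught on similar steps at the potential's target DFT level. For this step the calculation gives a barrier of 20.8 kcal/mol. The barrier counts from a single arrangement and conformer of the partners, and a lower one may exist.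

B: And where does the step finish?

A: The product side comes with a -19.1 kcal/mol reaction energy, from one end of the path to the other. The carbonyl group on the alkene lies under the diene (endo), and the other approach is not told here.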